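The forecaster's first thought on seeing the structures went to the left side of the scheme: a five-membered ring with two carbonyl groups next to each other and a pyridine ring on one end of its carbon-carbon double bond. The whole scheme is `c1cc([C:4]2=[CH:3][C:7](=[O:2])[C:5](=[O:1])[O:10]2)ccn1>>c1cc([C:4]([CH:3]=[C:7]=[O:2])=[O:10])ccn1.[C-:5]#[O+:1]`. As drawn, from left to right, this step is a loss of carbon monoxide from a furan-2,3-dione to an alpha-oxoketene.

Which bonds have to change? The ring holds O10, C4, C3, C7 and C5. C5 carries O1, C7 carries O2, C4 bears the pyridine ring and C3 bears the one hydrogen of the ring. Two ring bonds break, O10-C5 and C5-C7, so C5 departs with O1 as carbon monoxide, and C5-O1 rises to a triple bond. What stays behind is an open chain: O10-C4 rises to a double bond, C3-C4 drops to a single bond and C7-C3 rises to a double bond. C4 ends as a ketone carbon beside the pyridine ring, and C7 ends between C3 and O2 in the ketene unit.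

How high should the barrier be? The forecaster reasoned that the reactant was a conjugated dione with a fairly strong ester-type bond. It thought that this bond would make the ring hard to open, and it guessed its barrier on that ground.

How should the two ring bonds stretch? The forecaster reasoned that the pyridine ring should help O10 carry negative character as O10-C5 opens. It reasoned that C5-C7 should lag, with cation-like character at C5 holding on to that bond. It guessed one distance for each bond, both stretched beyond their values in the reactant.

What should the transition state look like? The forecaster judged that the bond changes would be partly complete at the saddle point, with the ketene geometry only partly developed. It concluded that the transition state would be central.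

Now the climb itself. For the energies, barriers are counted from the minimum at the reactant end of the path; unless something else is named they are given in electronic energy, in the gas phase, at B3LYP-D3(BJ)/def2-SVP. Reaching the saddle point costs a barrier in electronic energy above the minimum at the reactant end of the path at B3LYP-D3(BJ)/def2-SVP in the gas phase that comes to 27.6 kcal/mol. The blind forecast of 34.0 kcal/mol for the barrier in electronic energy above the minimum at the reactant end of the path at B3LYP-D3(BJ)/def2-SVP in the gas phase was 6.4 kcal/mol too high. For the step as a whole, the question is how the two ends of the path compare, and here the calculation places a reaction energy in electronic energy between the minima at the two ends of the path at B3LYP-D3(BJ)/def2-SVP in the gas phase that comes to 18.2 kcal/mol.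

How far do the ring bonds stretch on the way to that saddle point? Take the bond to the ring oxygen. The starting ring has O10-C5 measuring 1.39 Å at the reactant end of the path, and the saddle point has O10-C5 measuring 2.08 Å at the transition state. The forecast of 2.00 Å for O10-C5 was 0.08 Å too short, which counts as a hit.

The carbon-carbon bond of C5 is the next question. The optimised ring has C5-C7 measuring 1.56 Å at the reactant end of the path, and the saddle point has C5-C7 measuring 2.06 Å at the transition state. The forecast of 1.72 Å for C5-C7 was 0.34 Å too short.

What do the bonds that stay look like at that point? The bond orders are of Wiberg's kind, in the IAO basis and the charges are IAO charges. The departing unit has a C5-O1 bond order of 2.40 at the transition state. Along the chain the calculation shows an O10-C4 bond order of 1.56, a C7-C3 bond order of 1.43 and a C3-C4 bond order of 1.21. The ketene end carries an O2-C7 bond order of 1.95.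

How far has the reaction come at the saddle point? The path runs in one stage. The two ring bonds stand at an O10-C5 bond order of 0.24 at the transition state and a C5-C7 bond order of 0.37. O10-C5 has covered 76% of the way to its product bond order, and C5-C7 has covered 58% of the way to its product bond order. The two breaking bonds have made 67% of their change in bond order on average. The blind forecast that the transition state would be central does not hold: the saddle point is late.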